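In the step `C[C:8]1=[CH:3][CH:10]=[C:9](c2cccnc2)[CH2:2][S:6](=O)(=O)[CH2:5]1>>C[C:8](/[CH:3]=[CH:10]\[C:9](c1cccnc1)=[CH2:2])=[CH2:5].O=[S:6]=O`, what is each molecule, which bonds are gone and which are new, and what sits at the reacting atoms? Sulfur S6 bears two oxygens, and on either side of it stands a methylene carbon, C2 on one side and C5 on the other, each with two hydrogens. C2 is bonded to C9, which carries a pyridine ring, joined through the ring carbon meta to the ring nitrogen. C5 is bonded to C8, which carries a methyl group. As drawn, from left to right, this step is a cheletropic loss of sulfur dioxide from a 2,7-dihydrothiepine 1,1-dioxide to a hexa-1,3,5-triene whose middle double bond is cis along the chain. The reactant `C[C:8]1=[CH:3][CH:10]=[C:9](c2cccnc2)[CH2:2][S:6](=O)(=O)[CH2:5]1` is a neutral ring of seven atoms, six carbons and one sulfur. Its two carbon-carbon double bonds lie between C3 and C8 and between C9 and C10, and C3 and C10 have one hydrogen each. The product side has two neutral molecules. `[CH2:5]=[C:8](C)/[CH:3]=[CH:10]\[C:9](=[CH2:2])c1cccnc1` is an open chain of six carbons in the sequence C5, C8, C3, C10, C9, C2, with C2 and C5 as its methylene ends. `O=[S:6]=O` is sulfur dioxide, made up of S6 and its two oxygens. C2-S6 breaks, and C5-S6 breaks. In the carbon chain, C2-C9 rises to a double bond, C10-C3 rises to a double bond, and C8-C5 rises to a double bond. C9-C10 drops to a single bond, and C3-C8 drops to a single bond. The energies are electronic, in the gas phase; the geometries come from B3LYP-D3(BJ)/def2-SVP and stay the same at both levels; each reaction energy is taken between the separate, relaxed molecules of the two sides. From B3LYP-D3(BJ)/def2-SVP to ωB97M-V/def2-TZVP this step's reaction energy goes from 22.8 kcal/mol to 28.3 kcal/mol, a shift of +5.5 kcal/mol. Among the 137 steps counted for this class, the same change of level shifts the reaction energy by +7.2 kcal/mol in the median, by +5.3 kcal/mol to +8.6 kcal/mol in eight of ten; this step is among those counted and lies inside that span. As to a further step of the class, the class's rule gives that step's reaction energy at ωB97M-V/def2-TZVP as the one at B3LYP-D3(BJ)/def2-SVP plus 7.2 kcal/mol, give or take 1.9 kcal/mol, as far as that span reaches from the median; such a margin covers the move from one level to the other and says nothing of the error left at the second. Applied to this step, the rule turns 22.8 kcal/mol into 30.0 kcal/mol (plus 7.2 kcal/mol); the calculation at ωB97M-V/def2-TZVP has 28.3 kcal/mol, a gap of 1.7 kcal/mol, inside the margin.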